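On seeing the structures, the forecaster thought of a three-atom dipole adding across a carbon-hydrogen bond. The drawn reaction is `[H]/N=C(/C)[CH-:7]/[NH+:3]=[N:4]/[H].[CH4:2]>>[H]/N=C(/C)[CH2:7][NH:3][NH:4][CH3:2]`. Partner A is `[H]/N=C(/C)[CH-:7]/[NH+:3]=[N:4]/[H]`, which bears N3, N4 and C7, and partner B is `[CH4:2]`, which bears C2 and H2. In the drawing C7 bears a formal negative charge and N3 a formal positive charge, and N4 is the terminal nitrogen with one hydrogen. As drawn, C2-H2 breaks, C7-H2 forms and C2-N4 forms, and the reacting atoms C7, N3, N4, C2 and H2 make up a ring of five atoms at the transition state.

The forecaster reasoned that the imine-bearing fragment next to C7 would spread out the negative charge there, and that C7 should be a reluctant acceptor of hydrogen for that reason. It reasoned that N4 would attack a methyl carbon only weakly. The forecaster argued that the hydrocarbon partner would offer no polarization to help the exchange. The forecaster concluded that a strong bond would have to be stretched while the dipole bends, so the barrier was expected to lie above what pericyclic reactions usually need. The forecaster assumed that both molecules would have to be deformed before the new bonds could pay back, so the bond changes should stand about midway at the saddle point. The forecaster thought that an exothermic reaction would keep the saddle point from lying close to the product, and it guessed a central position. The breaking bond of the methyl carbon to hydrogen was expected to be stretched beyond its normal length. The forecaster judged that the carbon-nitrogen contact would still be long, since it thought that this bond would trail the transfer of hydrogen.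

The geometry comes next. The optimised saddle point has a single imaginary frequency of 1206i cm-1. The hydrocarbon starts with a C2-H2 distance of 1.10 Å at the reactant end of the path, and the saddle point shows a C2-H2 distance of 1.54 Å at the transition state. On this bond, the forecast of 1.40 Å for C2-H2 came out 0.14 Å too short, which counts as a hit. The contact between the methyl carbon and the terminal nitrogen is found as a C2-N4 distance of 2.28 Å, against a C2-N4 distance of 1.45 Å at the product end of the path. The blind forecast of 2.10 Å for C2-N4 at the transition state came out 0.18 Å too short. The hydrogen in flight is found with a C7-H2 distance of 1.30 Å.

How far has each bond come? For what follows, bond orders are Wiberg bond orders in the IAO basis and charges are IAO charges, at B3LYP-D3(BJ)/def2-SVP. In the calculation, C2-H2 has covered 62% of the way to its product bond order at the transition state, and C7-H2 has covered 61% of the way to its product bond order. For the third bond, C2-N4 has covered 43% of the way to its product bond order. The average is the measure of position: on average the three forming and breaking bonds stand at 56% of their change in bond order. As to where the saddle point lies, the blind forecast that the transition state would be central holds: this is a central transition state.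

The last question is the height of the barrier. As a convention, energies are given in electronic energy at ωB97M-V/def2-TZVP//B3LYP-D3(BJ)/def2-SVP in the gas phase, unless something else is named, and a barrier is counted from the separated molecules. In the analysis by distortion and interaction, the 28.8 kcal/mol of electronic energy to distort partner A, the 49.0 kcal/mol of electronic energy to distort partner B and the electronic interaction energy of -26.3 kcal/mol between them add up to the barrier of 51.5 kcal/mol in electronic energy above the separated molecules at B3LYP-D3(BJ)/def2-SVP in the gas phase. Between the two costs, the electronic distortion energy of partner A at B3LYP-D3(BJ)/def2-SVP in the gas phase, 28.8 kcal/mol, is smaller than that of partner B, 49.0 kcal/mol. With the single-point energy on the same geometry, the computed climb is a barrier of 54.2 kcal/mol in electronic energy above the separated molecules at ωB97M-V/def2-TZVP//B3LYP-D3(BJ)/def2-SVP in the gas phase. Against that value, the blind forecast of 52.0 kcal/mol for the barrier in electronic energy above the separated molecules at ωB97M-V/def2-TZVP//B3LYP-D3(BJ)/def2-SVP in the gas phase came out 2.2 kcal/mol too low.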